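`CC(C)/[CH:6]=[S+:9]/[O-:5].C1CC([CH:8]=[CH2:3])C1>>CC(C)[C@@H:6]1[S:9][O:5][C@@H:8](C2CCC2)[CH2:3]1`

`CC(C)/[CH:6]=[S+:9]/[O-:5].Clc1cccc([CH:8]=[CH2:3])c1>>CC(C)[C@H:6]1[S:9][O:5][C@H:8](c2cccc(Cl)c2)[CH2:3]1`

The two reactions shown share their class: either one, taken from left to right as drawn, is a 1,3-dipolar cycloaddition of a sulfine (a thiocarbonyl oxide) to an alkene.

One swap between the two drawings: the group on C8 is a cyclobutyl ring in the cyclobutyl member and a 3-chlorophenyl ring in the 3-chlorophenyl member. Left-hand side, both members: two separate molecules. One is the sulfine, where C6 carries an isopropyl group and a double bond to S9, with S9 drawn positive and O5, bonded to S9, drawn negative. The other is the alkene, with a double bond between C8 and the methylene end C3. Right-hand side, both members: one neutral molecule, a five-membered ring of C6, S9, O5, C8 and C3, in that order, with the isopropyl group on C6. Bonds, told once for both: C6-C3 and O5-C8 are new bonds, present on the right and absent on the left. C6-S9 drops to a single bond, and C3-C8 drops to a single bond. Neither pair of atoms is parted, so the drawing shows no broken bond. The changed group sits directly on C8, an atom whose bonds change. On the left C8 is the alkene carbon bearing it; on the right C8 is the ring carbon bonded to O5 and C3, and it bears the group there too. In the cyclobutyl member a carbon of the four-membered ring is the atom bonded to C8. In the 3-chlorophenyl member a carbon of the benzene ring is bonded to C8, and on both sides the chlorine stands further off, at the ring position meta to that carbon.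

Reactants and products keep the structures optimised at B3LYP-D3(BJ)/def2-SVP, where their harmonic frequencies are computed as well; two reaction energies within 1.0 kcal/mol of each other are too close to call; otherwise the more negative one is named as the lower; what is compared throughout is the reaction energy at B3LYP-D3(BJ)/def2-SVP in the gas phase; for both members the reaction energy is taken between the separate, relaxed molecules of the two sides, right-hand side less left-hand side; free energy is meant at 298.15 K, with each molecule as an ideal gas at 1 atm; both reactions join two molecules into one; the entropy lost with the free motion of two molecules enters only the free energy, with a plus sign.

In electronic energy, -46.8 kcal/mol is computed as the reaction energy of the cyclobutyl member, -43.8 kcal/mol as that of the 3-chlorophenyl member; the difference comes to 3.0 kcal/mol, and the lower value belongs to the cyclobutyl member.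

In free energy the cyclobutyl member shows a reaction energy of -28.3 kcal/mol, the 3-chlorophenyl member one of -25.3 kcal/mol; the two differ by 3.0 kcal/mol, with the cyclobutyl member the lower.

On paper, the 3-chlorophenyl member's reaction forwards and the cyclobutyl member's backwards add up to an exchange, whose energy is the 3-chlorophenyl member's reaction energy less the cyclobutyl member's.

The cyclobutyl member's reaction energy shifts by +18.5 kcal/mol between electronic energy and free energy; the 3-chlorophenyl member's shifts by +18.5 kcal/mol: the difference stays at +3.0 kcal/mol, the same to the tenth.

Within the class (480 counted pairs from 376 reactions), a reaction energy shifts by 18.6 kcal/mol in the median, a difference by 0.5 kcal/mol (sizes only); eight in ten differences change by 1.0 kcal/mol at most; a lower member is named in electronic energy in 374 pairs; in free energy that member stays lower in 337, gives way in none, and the call is too close in 37; this pair is part of that count.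

On a further pair from this class, estimate the difference in free energy by the one in electronic energy; eight times out of ten the two lie within 1.0 kcal/mol; the ranking is kept in 337 of 374 ranked pairs; for a single reaction energy the median shift is 18.6 kcal/mol, two times the difference's 0.5 kcal/mol or more; the accuracy of the harmonic treatment is not what these counts test.

The rule holds exactly here: the difference is the same to the tenth at both settings; and the cyclobutyl member keeps the lower reaction energy from electronic energy to free energy.

How often such an estimate holds was counted on some computed cases of the class; for further cases it may hold less often.

The def2-SVP basis is too small for the bonds of oxidised sulfur. B3LYP-D3(BJ)/def2-SVP puts the electronic reaction energies too low: on the same geometries ωB97M-V/def2-TZVP gives -37.9 kcal/mol for the cyclobutyl member and -35.6 kcal/mol for the 3-chlorophenyl member.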